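`N#C[c:8]1[cH:4][cH:1]o[cH:9]1.CC1(C)CC(C)(C)[C:3]1=[S:2]`

Which bonds have to be made and broken among C1, C3, C9 and S2 can be read from the reaction as drawn: `N#C[c:8]1[cH:4][cH:1]o[cH:9]1.CC1(C)CC(C)(C)[C:3]1=[S:2]>>CC1(C)CC(C)(C)[C:3]12[C@H:1]1O[C@H:9]([C:8](C#N)=[CH:4]1)[S:2]2`.

As drawn, from left to right, this step is a hetero-Diels-Alder reaction of a diene with a thiocarbonyl compound.

Two bonds form, C1-C3 and C9-S2. The diene is `N#C[c:8]1[cH:4][cH:1]o[cH:9]1`, a furan: C1 and C9 are the two ring carbons joined to the oxygen, and each bears one hydrogen. C1 is joined to C4, which also bears one hydrogen, and C9 is joined to C8, which carries the cyano group. The diene unit runs C1, C4, C8, C9. Its partner is `CC1(C)CC(C)(C)[C:3]1=[S:2]`, a four-membered all-carbon ring with C3 as the thiocarbonyl carbon and S2 as its sulfur; the two ring carbons beside C3 carry two methyl groups each, and the fourth ring atom is a methylene group. Nothing is broken outright: C3-S2 drops to a single bond, C1-C4 and C8-C9 drop to single bonds, and C4-C8 rises to a double bond. What is new in the product is a six-membered ring of C1, C3, S2, C9, C8 and C4, with the furan oxygen now a bridge between C1 and C9. C1 now bears C3, and C9 bears S2, beside the hydrogen and the oxygen each already had. C3 is now a spiro carbon, shared by the new ring and the four-membered ring.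

In this class two molecules meet at the saddle point; its barriers here are measured from the separated molecules, at B3LYP-D3(BJ)/def2-SVP, gas phase, on that level's own geometries and harmonic frequencies. The zero-point energy is the vibrational energy left at absolute zero; the saddle point's share less the starting point's is added to the electronic barrier. +1.3 kcal/mol: that is the correction of this step, whose barrier is 15.9 kcal/mol in electronic energy and 17.2 kcal/mol with zero-point energy. The corrections of 148 counted steps of the class have a median of +1.4 kcal/mol; four fifths lie from +0.9 kcal/mol to +1.8 kcal/mol; the step told here lies inside that range. On a further step of the class add 1.4 kcal/mol to the electronic barrier and keep a margin of 0.5 kcal/mol: that held in at least four of five counted steps. For this step the sum is 17.3 kcal/mol, the computed barrier 17.2 kcal/mol: a gap of 0.1 kcal/mol, inside the margin.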